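`FC(F)(F)c1ccc([N:6]=[N+:3]=[N-:5])cc1.C1CC1[CH:8]=[CH2:1]`

Student: If I quote a barrier for this azide adding to vinylcyclopropane, how does the number depend on the level I name with it?

Tutor: Start with the bonds. Two new bonds have to be made: N6-C8 forms and N5-C1 forms. N6 is the azide nitrogen that carries the aryl ring with its trifluoromethyl group, and N5 is the terminal nitrogen of `FC(F)(F)c1ccc([N:6]=[N+:3]=[N-:5])cc1`. C8 is the alkene carbon that bears the cyclopropyl group in `C1CC1[CH:8]=[CH2:1]`, and C1 is the methylene end. As drawn, C8-C1 drops to a single bond, and N6-N3 drops to a single bond as well. N3 stays between N6 and N5, so the product `FC(F)(F)c1ccc([N:6]2[N:3]=[N:5][CH2:1][C@@H:8]2C2CC2)cc1` holds a ring of five atoms made of N6, N3, N5, C1 and C8. At the saddle point the reacting atoms also form a ring of five atoms.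

Now the energies need a convention, and it is this: the level is B3LYP-D3(BJ)/def2-SVP in the gas phase and the energies are given in electronic energy, unless something else is named; a barrier is counted from the separated molecules. The saddle point and the minima on both sides were optimised there, and each of the other levels is a single point on those geometries. How high is the barrier at the geometry's own level, and what does each of the other levels give?

For the geometry's own level the calculation finds a 10.5 kcal/mol barrier in electronic energy above the separated molecules at B3LYP-D3(BJ)/def2-SVP in the gas phase. The same method stripped of its dispersion term yields a 19.1 kcal/mol barrier in electronic energy above the separated molecules at B3LYP/def2-SVP//B3LYP-D3(BJ)/def2-SVP in the gas phase. With the other basis set there is a 14.0 kcal/mol barrier in electronic energy above the separated molecules at B3LYP-D3(BJ)/def2-TZVP//B3LYP-D3(BJ)/def2-SVP in the gas phase. Next in the list comes a 19.4 kcal/mol barrier in electronic energy above the separated molecules at M06-2X/def2-TZVP//B3LYP-D3(BJ)/def2-SVP in the gas phase. Then we have a 13.4 kcal/mol barrier in electronic energy above the separated molecules at PBE0-D3(BJ)/def2-TZVP//B3LYP-D3(BJ)/def2-SVP in the gas phase. The remaining level puts the number at a 16.9 kcal/mol barrier in electronic energy above the separated molecules at ωB97M-V/def2-TZVP//B3LYP-D3(BJ)/def2-SVP in the gas phase.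

What does the reaction energy look like at the geometry's own level? Computed there, the step has a reaction energy in electronic energy between the separate, relaxed molecules of the two sides at B3LYP-D3(BJ)/def2-SVP in the gas phase that comes to -29.5 kcal/mol.

Which way does each shift go, and by how much? As for the dispersion term, at B3LYP-D3(BJ)/def2-SVP, in electronic energy, the D3(BJ) dispersion term lowers the barrier, counted from the separated molecules, by 8.5 kcal/mol. Going from B3LYP-D3(BJ)/def2-SVP to B3LYP-D3(BJ)/def2-TZVP//B3LYP-D3(BJ)/def2-SVP, in electronic energy in the gas phase, raises the barrier, counted from the separated molecules, by 3.5 kcal/mol. Going from B3LYP-D3(BJ)/def2-SVP to M06-2X/def2-TZVP//B3LYP-D3(BJ)/def2-SVP, in electronic energy in the gas phase, raises the barrier, counted from the separated molecules, by 8.8 kcal/mol. Going from B3LYP-D3(BJ)/def2-SVP to PBE0-D3(BJ)/def2-TZVP//B3LYP-D3(BJ)/def2-SVP, in electronic energy in the gas phase, raises the barrier, counted from the separated molecules, by 2.9 kcal/mol. Going from B3LYP-D3(BJ)/def2-SVP to ωB97M-V/def2-TZVP//B3LYP-D3(BJ)/def2-SVP, in electronic energy in the gas phase, raises the barrier, counted from the separated molecules, by 6.4 kcal/mol.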